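Where on this ring does the small three-atom molecule add, and which way round does it add?

On the board we have `[CH:3]#[N+:9][NH-:5]` and `N#C[C:4]1=[CH:10]C(=O)C=CC1=O`. The small molecule has C3 at one end and N5 at the other, joined through N9. As drawn, N9 carries the positive formal charge and N5 the negative one. The six-membered ring holds two carbonyl groups and two carbon-carbon double bonds, and one of those double bonds bears the cyano group. Each end of the small molecule needs a ring carbon, both carbons must belong to one double bond, and each double bond can be met in two orientations. That makes four paths.

Take the double bond with the cyano group. Its carbons are C4, which bears the cyano group, and C10, which bears a hydrogen. Path 1 is `[CH:3]#[N+:9][NH-:5].N#C[C:4]1=[CH:10]C(=O)C=CC1=O>>N#C[C@:4]12C(=O)C=CC(=O)[C@H:10]1[NH:5][N:9]=[CH:3]2`, where C3-C4 and N5-C10 form. Path 2 is `[CH:3]#[N+:9][NH-:5].N#C[C:4]1=[CH:10]C(=O)C=CC1=O>>N#C[C@@:4]12C(=O)C=CC(=O)[C@@H:10]1[CH:3]=[N:9][NH:5]2`, where C3-C10 and N5-C4 form. On both of these, C4-C10 drops to a single bond.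

The other double bond gets its own labels in `N#CC1=CC(=O)[CH:2]=[CH:7]C1=O`. Its carbons are C2 and C7, each bearing a hydrogen, and C7 is the one whose neighbouring carbonyl group is attached to the cyano-bearing carbon. Path 4 is `[CH:3]#[N+:9][NH-:5].N#CC1=CC(=O)[CH:2]=[CH:7]C1=O>>N#CC1=CC(=O)[C@H:2]2[NH:5][N:9]=[CH:3][C@H:7]2C1=O`, where C3-C7 and N5-C2 form. Path 3 is `[CH:3]#[N+:9][NH-:5].N#CC1=CC(=O)[CH:2]=[CH:7]C1=O>>N#CC1=CC(=O)[C@@H:2]2[CH:3]=[N:9][NH:5][C@@H:7]2C1=O`, where C3-C2 and N5-C7 form. Here C2-C7 drops to a single bond. In every drawn product a new five-membered ring shares a carbon-carbon bond with the six-membered ring, and C3-N9, drawn triple in the small molecule, stands as a double bond.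

Two questions are open. How far has each new bond come at its transition state? And how high does each barrier stand from the common zero?

At each transition state the reacting atoms form a ring of five atoms. Before we read how far each bond has come, we fix the yardstick: bond orders are Wiberg bond orders in the IAO basis, at B3LYP-D3(BJ)/def2-SVP.

We walk through the four saddle points in the order drawn. The optimised structure shows 2.33 Å for C3-C4 and 2.22 Å for N5-C10 at the transition state of path 1. C3-C4 stands at 23% of its change in bond order, and N5-C10 stands at 28% of its change in bond order.

Moving on, the computed structure has 2.20 Å for C3-C10 and 2.51 Å for N5-C4 at the transition state of path 2. C3-C10 stands at 30% of its change in bond order, and N5-C4 stands at 16% of its change in bond order.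

The other double bond comes next, and its saddle point has 2.28 Å for C3-C7 and 2.38 Å for N5-C2 at the transition state of path 4. C3-C7 stands at 26% of its change in bond order, and N5-C2 stands at 22% of its change in bond order.

The remaining route shows 2.28 Å for C3-C2 and 2.38 Å for N5-C7 at the transition state of path 3. C3-C2 stands at 27% of its change in bond order, and N5-C7 stands at 22% of its change in bond order.

Now the heights. For the energies, energies are given in electronic energy at ωB97M-V/def2-TZVP//B3LYP-D3(BJ)/def2-SVP in the gas phase, unless something else is named, and a barrier is counted from the separated molecules. We start with a barrier of -2.0 kcal/mol in electronic energy above the separated molecules at ωB97M-V/def2-TZVP//B3LYP-D3(BJ)/def2-SVP in the gas phase on path 1. Next comes a barrier of -1.5 kcal/mol in electronic energy above the separated molecules at ωB97M-V/def2-TZVP//B3LYP-D3(BJ)/def2-SVP in the gas phase on path 2. Then we have a barrier of -0.7 kcal/mol in electronic energy above the separated molecules at ωB97M-V/def2-TZVP//B3LYP-D3(BJ)/def2-SVP in the gas phase on path 4. The fourth entry is a barrier of -0.7 kcal/mol in electronic energy above the separated molecules at ωB97M-V/def2-TZVP//B3LYP-D3(BJ)/def2-SVP in the gas phase on path 3.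

We put path 1 and path 2 side by side. The barrier in electronic energy above the separated molecules at ωB97M-V/def2-TZVP//B3LYP-D3(BJ)/def2-SVP in the gas phase of path 1 and that of path 2 lie 0.5 kcal/mol apart, which counts as about the same. Path 1 and path 2 lie too close to name a winner. Across the four routes we have a range of 1.3 kcal/mol between the lowest and the highest value of the barrier in electronic energy above the separated molecules at ωB97M-V/def2-TZVP//B3LYP-D3(BJ)/def2-SVP in the gas phase in the series. Setting path 1 beside path 3, the barrier in electronic energy above the separated molecules at ωB97M-V/def2-TZVP//B3LYP-D3(BJ)/def2-SVP in the gas phase on path 1, -2.0 kcal/mol, is lower than that on path 3, -0.7 kcal/mol. Beside that pair we set path 4 and path 2: the barrier in electronic energy above the separated molecules at ωB97M-V/def2-TZVP//B3LYP-D3(BJ)/def2-SVP in the gas phase on path 4, -0.7 kcal/mol, and that on path 2, -1.5 kcal/mol, are about the same.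

Where do the saddle points stand along their paths? The transition state is early in all four paths. And which of the two new bonds has come further on path 1? N5-C10 and C3-C4 are about equally far along at the transition state of path 1.

What do the two ends of each reaction look like in energy? We read a reaction energy on path 1 of -60.6 kcal/mol in electronic energy between the separate, relaxed molecules of the two sides at ωB97M-V/def2-TZVP//B3LYP-D3(BJ)/def2-SVP in the gas phase. Next comes a reaction energy on path 2 of -61.6 kcal/mol in electronic energy between the separate, relaxed molecules of the two sides at ωB97M-V/def2-TZVP//B3LYP-D3(BJ)/def2-SVP in the gas phase. Then we have a reaction energy on path 4 of -63.3 kcal/mol in electronic energy between the separate, relaxed molecules of the two sides at ωB97M-V/def2-TZVP//B3LYP-D3(BJ)/def2-SVP in the gas phase. The fourth entry is a reaction energy on path 3 of -63.4 kcal/mol in electronic energy between the separate, relaxed molecules of the two sides at ωB97M-V/def2-TZVP//B3LYP-D3(BJ)/def2-SVP in the gas phase.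

Now path 1 and path 2 once again, with the energies taken from the geometry optimisation itself. We read a barrier of -4.8 kcal/mol in electronic energy above the separated molecules at B3LYP-D3(BJ)/def2-SVP in the gas phase on path 1. Beside it stands a barrier of -5.1 kcal/mol in electronic energy above the separated molecules at B3LYP-D3(BJ)/def2-SVP in the gas phase on path 2.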